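`C[S:8][O:4][C:5]1([C:9]#[C:6]CC#N)CCCC1`

Groups first. In the reactant, S8 carries a methyl group and has a single bond to O4. O4 is bonded to C5, a carbon of a cyclopentane ring, and C5 also bears the alkyne carbon C9. The other alkyne carbon, C6, carries a cyanomethyl group. The step as drawn: `C[S:8][O:4][C:5]1([C:9]#[C:6]CC#N)CCCC1>>C[S@@:8](=[O:4])[C:6](CC#N)=[C:9]=[C:5]1CCCC1`. The step drawn here, read from left to right, is a [2,3]-sigmatropic rearrangement of a propargylic sulfenate to an allenyl sulfoxide.

The reactant is a sulfenate with a carbon-carbon triple bond between C9 and C6, and none of C5, C9 and C6 carries a hydrogen. The product is a sulfoxide and an allene in one molecule. New on the product side is C6-S8, and C5-O4 is gone. O4 is now bonded to S8 alone, and O4-S8 is drawn as a double bond. S8 has three partners in the product: the methyl carbon, O4 and C6. It is drawn with a defined configuration, which the reactant's sulfur lacks. C9-C5 is single on the left and double on the right, and C6-C9 is triple on the left and double on the right. C9 is the central allene carbon, with the ring carbon C5 at one end. C6 stands at the other end, bearing S8 and the cyanomethyl group.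

Reaction energies are differences between the reactant and the product, each at its lowest located minimum; the two levels differ in how the energy is computed, not in the structures: the geometries are those of B3LYP-D3(BJ)/def2-SVP; the comparison is of electronic energies in the gas phase. At M06-2X/def2-TZVP this step's reaction energy is -1.7 kcal/mol; at ωB97M-V/def2-TZVP it is -3.9 kcal/mol; that is a shift of -2.2 kcal/mol. Within the class, over 138 counted steps, the median shift is -2.6 kcal/mol, with eight of ten between -3.4 kcal/mol and -1.9 kcal/mol; not among those counted, this step lies inside that span. With a further step of this class in hand, take 2.6 kcal/mol off the value at M06-2X/def2-TZVP, and the result estimates that step's reaction energy at ωB97M-V/def2-TZVP, allowing 0.8 kcal/mol (how far that span reaches from its median); such a margin covers the move from one level to the other and says nothing of the error left at the second. Worked on this step, -1.7 kcal/mol less 2.6 kcal/mol makes -4.3 kcal/mol; the value computed at ωB97M-V/def2-TZVP is -3.9 kcal/mol; the difference, 0.4 kcal/mol, is inside the margin; the rule aside, 2.2 kcal/mol separates the value at M06-2X/def2-TZVP from the value at ωB97M-V/def2-TZVP.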